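In `C[C@@H:2]1[C:8](Cl)=[CH:5][CH2:7][S:6]1(=O)=O>>C/[CH:2]=[C:8](\Cl)[CH:5]=[CH2:7].O=[S:6]=O` the bonds that have to break are C2-S6 and C7-S6, the two links that hold the sulfur in the ring, and three carbon-carbon bonds then have to change their order. As drawn, from left to right, this step is a cheletropic loss of sulfur dioxide from a 3-sulfolene to a diene.

The starting material `C[C@@H:2]1[C:8](Cl)=[CH:5][CH2:7][S:6]1(=O)=O` is a five-membered ring of four carbons and one sulfur. Walking round it gives S6, C2, C8, C5, C7 and back to S6. S6 carries two oxygens, each drawn with a double bond, and both stay on it through the step. C2 is the stereocentre: it bears the methyl group and one hydrogen, and its two ring neighbours are C8 and S6. C8 bears the chlorine and is drawn with a double bond to C5, which has one hydrogen. C7 is a methylene group with two hydrogens, sitting between C5 and S6. The sulfur is held by single bonds to two carbons, C2 on one side and C7 on the other, and each of those carbons stands next to the ring's double bond.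

C2-S6 and C7-S6 break in the same step, and S6 leaves with its two oxygens as sulfur dioxide, `O=S=O`. C2-C8 rises to a double bond, C5-C7 rises to a double bond, and C8-C5 drops to a single bond. The ring is gone, and what remains is the open-chain diene `[CH2:7]=[CH:5]/[C:8](Cl)=[CH:2]/C`, where C2 is no longer a stereocentre, C7 is a terminal methylene group, and the methyl group on C2 and the chlorine on C8 are drawn on the same side of the new double bond.

Gas phase, electronic energies, barriers from the reactant at its lowest located minimum; the geometries come from B3LYP-D3(BJ)/def2-SVP. +13.5 kcal/mol: by so much this step's barrier moves from B3LYP-D3(BJ)/def2-SVP, 19.2 kcal/mol, to ωB97M-V/def2-TZVP, 32.7 kcal/mol. In its class, 477 steps computed alike, the same change comes to +14.2 kcal/mol in the median and to between +13.2 kcal/mol and +15.4 kcal/mol in eight of ten: this step lies inside that span. In eight of ten or more of these steps the class's median, added to the barrier at B3LYP-D3(BJ)/def2-SVP, gave the barrier at ωB97M-V/def2-TZVP to within 1.2 kcal/mol: on a next step of the class computed alike allow for that much. For this step the sum is 33.4 kcal/mol and the barrier at ωB97M-V/def2-TZVP 32.7 kcal/mol: 0.7 kcal/mol apart, within the allowance.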